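At the reactant end of the path stand two separate molecules. The first is the aryl azide `N#Cc1ccc([N:7]=[N+:5]=[N-:2])cc1`, whose chain of three nitrogen atoms is attached to the ring through N7, continues through the formally positive N5 and ends at the formally negative N2; a cyano group sits at the opposite position of the benzene ring. The second is the allyl ether `COC[CH:1]=[CH2:4]`, whose double bond joins C1, the carbon that carries the methoxymethyl group, to the terminal methylene carbon C4. The product `COC[C@@H:1]1[N:2]=[N:5][N:7](c2ccc(C#N)cc2)[CH2:4]1` is a ring of five atoms as drawn, made up of C1, N2, N5, N7 and C4.

Reading the two sides against each other gives the list of changes. Two bonds form: N7-C4 is a new bond, and N2-C1 is a new bond. C4-C1 drops to a single bond, and N7-N5 drops to a single bond as well. The aryl group stays on N7 and the methoxymethyl group stays on C1, so the regiochemistry of this channel is fixed by which nitrogen meets which carbon.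

The drawn structures leave several matters open. Does the ring close in a single passage over one saddle point, or is there a halt on the way? Where along the bond changes does the saddle point lie? How high is it? And how far have the two new bonds come at given positions on the path?

On the shape of the path, the path runs in one stage. At the saddle point the reacting atoms form a ring of five atoms. Two conventions are needed from here on: the bond orders are of Wiberg's kind, in the IAO basis and the charges are IAO charges, and what follows is electronic energy at B3LYP-D3(BJ)/def2-SVP in the gas phase wherever nothing else is named, with each barrier counted from the complex of the two partners. As to location, the transition state comes at 42% of the stretch of the path in which the bonds change, and judged by how far the bond changes have come, the transition state is early.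

The height of that saddle point is the next question. The calculation finds a barrier in electronic energy above the complex of the two partners at B3LYP-D3(BJ)/def2-SVP in the gas phase that comes to 19.0 kcal/mol. A single-point evaluation on the same geometry yields a barrier in electronic energy above the complex of the two partners at ωB97M-V/def2-TZVP//B3LYP-D3(BJ)/def2-SVP in the gas phase that comes to 23.2 kcal/mol.

The quantities to look at on the product side of the saddle point are the two nitrogen-carbon distances and their bond orders. In the computed path, at 49% of the stretch of the path in which the bonds change the electronic energy at B3LYP-D3(BJ)/def2-SVP in the gas phase is 18.5 kcal/mol above the complex of the two partners, with N7-C4 at 2.10 Å (bond order 0.39), N2-C1 at 2.07 Å (0.44). For each bond a midpoint of its change can also be located: N7-C4 is half changed at 57% of the stretch of the path in which the bonds change, and N2-C1 is half changed at 53% of that stretch.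

What remains to inspect is the end of the stretch, where the two contacts can be set against the single bonds drawn in the product and the energy can be read against the starting complex. There, at 98% of the stretch of the path in which the bonds change the electronic energy at B3LYP-D3(BJ)/def2-SVP in the gas phase is 14.5 kcal/mol below the complex of the two partners, with N7-C4 at 1.59 Å (bond order 0.90), N2-C1 at 1.56 Å (0.93).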